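I start from the drawing: `C/[N+:1]([CH2-:2])=[CH:4]\c1ccc(F)cc1.Br[C:5]#[CH:6]>>C[N:1]1[CH2:2][CH:6]=[C:5](Br)[C@H:4]1c1ccc(F)cc1`. N1 carries a methyl group and a formal positive charge. C2 is a methylene end with a formal negative charge, bonded to N1. C4 is double-bonded to N1, and it carries one hydrogen and a fluorophenyl ring. In the second molecule a triple bond joins C5 and C6. C5 carries the bromine, and C6 carries a hydrogen. I fix the names now: partner A is `[CH2-:2]/[N+:1](C)=[CH:4]/c1ccc(F)cc1`, which bears N1, C2 and C4, and partner B is `[CH:6]#[C:5]Br`, which bears C5 and C6. As drawn, from left to right, this step is a 1,3-dipolar cycloaddition of an azomethine ylide to an alkyne.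

Next I list what must change. C4 bonds to C5 and C2 bonds to C6, so a five-membered ring closes through N1. Two bonds form: C4-C5 and C2-C6. C4-N1 drops to a single bond. C5-C6 is drawn triple on the left and double on the right. In the product the bromine stands on C5, directly beside the ring carbon with the fluorophenyl group.

That leaves me with open questions. Do the two new bonds grow at one pace, or does one run ahead? Which partner gives electrons? What does each partner pay to reach its new shape? How high is the barrier, and where does the step end?

I go to the saddle point and take the distances. The optimised structure has C4-C5 at 2.64 Å and C2-C6 at 2.60 Å at the transition state. For scale, I set beside them C4-C5 measuring 1.51 Å at the product end of the path and C2-C6 measuring 1.50 Å.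

Distances alone leave the progress of each bond open, so I turn to bond orders. Bond orders are Wiberg bond orders in the IAO basis and charges are IAO charges, at B3LYP-D3(BJ)/def2-SVP. The two new contacts show C4-C5 with a bond order of 0.13 at the transition state and C2-C6 with a bond order of 0.16. Inside the partners I read C4-N1 with a bond order of 1.31, C5-C6 with a bond order of 2.67 and C2-N1 with a bond order of 1.36.

How far has each new bond come? C4-C5 has made 13% of its change in bond order, and C2-C6 has made 14% of its change in bond order. I settle the pace question with this: at the transition state, C2-C6 and C4-C5 are about equally far along. Now I follow the whole path. Along the path C2-C6 and C4-C5 change together. Along the path the bonds change in one stage. Where does the saddle point lie between the two ends? The saddle point is early.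

Now the electrons. Partner A has given up 0.13 e of charge at the transition state, and partner B has taken up 0.13 e of charge at the transition state. I check the two possible orbital pairings next. The gap from the HOMO of partner A to the LUMO of partner B at B3LYP-D3(BJ)/def2-SVP, 4.3 eV, is smaller than the gap from the HOMO of partner B to the LUMO of partner A at B3LYP-D3(BJ)/def2-SVP, 6.3 eV.

Energies come next, and I pin down their convention: barriers are counted from the separated molecules; unless something else is named they are given in free energy (harmonic, 1 atm), in the gas phase, at ωB97M-V/def2-TZVP//B3LYP-D3(BJ)/def2-SVP. What does the bending cost each partner? The electronic distortion energy of partner B at B3LYP-D3(BJ)/def2-SVP in the gas phase, 5.4 kcal/mol, is larger than that of partner A, 2.3 kcal/mol. Between the two bent partners the calculation finds an electronic interaction energy of -11.9 kcal/mol between the two distorted partners at the transition state at B3LYP-D3(BJ)/def2-SVP in the gas phase.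

Now I take the height of the step. The partners have to clear a barrier in free energy (harmonic, 1 atm) above the separated molecules at ωB97M-V/def2-TZVP//B3LYP-D3(BJ)/def2-SVP in the gas phase that comes to 9.2 kcal/mol. Last, I go to the far end of the step, the ring product, which lies at a reaction energy of -80.7 kcal/mol in free energy (harmonic, 1 atm) between the separate, relaxed molecules of the two sides at ωB97M-V/def2-TZVP//B3LYP-D3(BJ)/def2-SVP in the gas phase.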